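`COC(=O)[N-:3][N+:5](C)=[CH2:4].Fc1cccc([C:9]#[CH:7])c1>>COC(=O)[N:3]1[N:5](C)[CH2:4][C:9](c2cccc(F)c2)=[CH:7]1`

`COC(=O)[N-:3][N+:5](C)=[CH2:4].N#CC[C:9]#[CH:7]>>COC(=O)[N:3]1[N:5](C)[CH2:4][C:9](CC#N)=[CH:7]1`

One class holds both reactions shown: taken from left to right as drawn, either one is a 1,3-dipolar cycloaddition of an azomethine imine to an alkyne.

One change separates the two: the group on C9 is a 3-fluorophenyl ring in the 3-fluorophenyl member and a cyanomethyl chain in the cyanomethyl member. Left-hand side, for both members: the azomethine imine and a terminal alkyne. In the azomethine imine, N3 carries the methyl ester group and a formal negative charge, while N5 carries a methyl group and a formal positive charge and is double-bonded to the methylene carbon C4. In the alkyne, C7 is the end carbon with its hydrogen, and C9 is the carbon with the varied group. Right-hand side: a single neutral molecule with a five-membered ring. Going round that ring, the atoms are N3, N5, C4, C9 and C7. Two new bonds appear on the right: C4-C9 forms and N3-C7 forms. C4-N5 drops to a single bond. C9-C7, triple on the left, is double on the right. The formal charges on N3 and N5 are gone. Now the group's position. On both sides it is attached directly to C9, an atom whose bonds change: an alkyne carbon on the left, a ring carbon on the right. In the 3-fluorophenyl member, a ring carbon of the aryl group is the attachment point, and the fluorine stands meta to it. In the cyanomethyl member, a methylene carbon is the attachment point, and the cyano group hangs from that methylene.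

The same structures, those optimised at B3LYP-D3(BJ)/def2-SVP, are used at both levels; neither the kind of energy nor the medium changes: each number is an electronic reaction energy in the gas phase; a difference of 1.0 kcal/mol or less is too close to call; above that, the lower reaction energy is the more negative or less positive one; a reaction energy is, for both members, the difference between the separate, relaxed molecules of the two sides, left-hand side subtracted from right-hand side.

At M06-2X/def2-TZVP the reaction energy of the 3-fluorophenyl member is -61.2 kcal/mol and that of the cyanomethyl member -66.4 kcal/mol; the difference comes to 5.2 kcal/mol, and the lower value belongs to the cyanomethyl member.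

At ωB97M-V/def2-TZVP the 3-fluorophenyl member shows a reaction energy of -63.9 kcal/mol, the cyanomethyl member one of -69.9 kcal/mol: a difference of 6.0 kcal/mol, and the cyanomethyl member lies lower.

Run the cyanomethyl member's reaction forwards and the 3-fluorophenyl member's backwards, on paper: the energy of that exchange is the cyanomethyl member's reaction energy less the 3-fluorophenyl member's.

Between M06-2X/def2-TZVP and ωB97M-V/def2-TZVP the shifts in reaction energy are -2.7 kcal/mol for the 3-fluorophenyl member, -3.5 kcal/mol for the cyanomethyl member: the difference goes from -5.2 kcal/mol to -6.0 kcal/mol, a change of 0.8 kcal/mol.

In this class, where 263 pairs of 257 reactions are counted, signs aside, the median is 3.2 kcal/mol for a reaction energy's shift and 0.3 kcal/mol for a difference's change, and 0.6 kcal/mol bounds the change in eight pairs out of ten; 212 pairs can be ranked at M06-2X/def2-TZVP, and at ωB97M-V/def2-TZVP the ranking is unchanged in 202, reversed in none and lost, as too close, in 10; this pair was itself counted for the class.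

If a pair is a new one of this class, no correction is applied: the difference at M06-2X/def2-TZVP is taken over at ωB97M-V/def2-TZVP, and eight times out of ten that misses by 0.6 kcal/mol or less; of the 212 ranked pairs the ranking survives in 202; for a single reaction energy the median shift is 3.2 kcal/mol: at least twice a difference's 0.3 kcal/mol; the accuracy of either level is not what these counts test.

This pair's own difference changes by 0.8 kcal/mol between the two settings, outside the rule's 0.6 kcal/mol; the cyanomethyl member stays the lower member, at M06-2X/def2-TZVP and at ωB97M-V/def2-TZVP.

How often such an estimate holds was counted on some computed cases of the class; for further cases it may hold less often.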